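At the reactant end of the path stands `C=[CH:2][C:7](=C)/[N:4]=[CH:3]\C`, with every bond still as drawn. C7 carries three things: the vinyl group that begins at C2, a terminal methylene group bound by a double bond, and the nitrogen N4. N4 in turn is doubly bonded to C3, which bears a methyl group.

The product is `C=[CH:2]/[N+:4]([C-:7]=C)=[CH:3]/C`. Reading the two structures side by side, the vinyl group has changed its place of attachment. C2-N4 forms and C7-C2 breaks. N4 then has three carbon neighbours and a formal positive charge, and C7 is left with two neighbours and a formal negative charge. C2, N4 and C7 are the three atoms among which the vinyl group moves.

Three things are open. How does the molecule look in the middle of the change, with C2 between its old partner and its new one? Where does the transition state lie, and how high is it? And where do the atoms stand at the product end?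

Two conventions are needed for what comes next. For the bonds, by bond order is meant the Wiberg bond order in the IAO basis. For the energies, unless something else is named, an energy here is an electronic energy at B3LYP-D3(BJ)/def2-SVP in the gas phase, and a barrier is counted from the minimum at the reactant end of the path.

The place to look is C2 and its two partners, N4 on one side and C7 on the other. In the computed path, at 51% of the stretch of the path in which the bonds change the electronic energy at B3LYP-D3(BJ)/def2-SVP in the gas phase is 81.8 kcal/mol above the minimum at the reactant end of the path, with C2-N4 at 1.64 Å (bond order 0.55), C7-C2 at 1.63 Å (0.78).

How is the change spread over the two bonds? The bond to nitrogen is taken up here: C2-N4 reaches half of its change at 49% of the stretch of the path in which the bonds change. For the carbon-carbon bond, C7-C2 reaches half of its change at 61% of that stretch.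

Does the path pass through any separate phase on the way? According to the calculation, the path has a single stage.

Where is the top? Along this path the transition state comes at 60% of the stretch of the path in which the bonds change. As to how the two bonds compare there, at the transition state, C2-N4 is further along than C7-C2. On the character of this point, judged by how far the bond changes have come, the transition state is late.

How high is the top? The climb from `C=CC(=C)/N=C\C` comes out as a barrier in electronic energy above the minimum at the reactant end of the path at B3LYP-D3(BJ)/def2-SVP in the gas phase that comes to 86.0 kcal/mol. A single-point energy on the same geometries yields a barrier in electronic energy above the minimum at the reactant end of the path at ωB97M-V/def2-TZVP//B3LYP-D3(BJ)/def2-SVP in the gas phase that comes to 93.2 kcal/mol.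

What remains is the far side of the summit, where the vinyl group sits on N4 and C7 keeps only its methylene group and the nitrogen. The things to look at are again the two distances from C2 and the energy of the molecule. Close to the product end, at 99% of the stretch of the path in which the bonds change the electronic energy at B3LYP-D3(BJ)/def2-SVP in the gas phase is 63.5 kcal/mol above the minimum at the reactant end of the path, with C2-N4 at 1.46 Å (bond order 0.94), C7-C2 at 2.28 Å (0.04).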